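Let us put the two molecules on the board, `C[CH:2]=[C:7]=O` and `[O:4]=[CH:6]CC(F)F`, and read off what stands where. C2 carries a methyl group and a hydrogen, and it is double-bonded to C7. C7 carries the only oxygen of that molecule, also by a double bond. In the second molecule, C6 is double-bonded to O4, and it carries a hydrogen and a methylene group. The neighbour of that methylene group bears two fluorines.

Now we draw the product, `C[C@@H:2]1[C:7](=O)[O:4][C@H:6]1CC(F)F`. Two bonds form, C2-C6 and C7-O4. C2-C7 drops to a single bond, and C6-O4 drops to a single bond. The drawn product holds a ring of four atoms.

The saddle point of this step and the minima on both sides are optimised at B3LYP-D3(BJ)/def2-SVP. Every other level here is a single point on those geometries. What does going to another level do to the barrier? And how high is that barrier at each level?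

For the board, what follows is electronic energy at B3LYP-D3(BJ)/def2-SVP in the gas phase wherever nothing else is named, with each barrier counted from the separated molecules. We take the two other levels one functional after the other. In electronic energy in the gas phase, the change from B3LYP-D3(BJ)/def2-SVP to M06-2X/6-311+G(d,p)//B3LYP-D3(BJ)/def2-SVP raises the barrier, counted from the separated molecules, by 6.1 kcal/mol. Next on the board, in electronic energy in the gas phase, the change from B3LYP-D3(BJ)/def2-SVP to ωB97X-D/6-311+G(d,p)//B3LYP-D3(BJ)/def2-SVP raises the barrier, counted from the separated molecules, by 6.5 kcal/mol.

With both shifts written down, we turn to the barriers themselves, starting from the level of the geometry. The barrier in electronic energy above the separated molecules in the gas phase, always with the saddle point and the minima on both sides as optimised at B3LYP-D3(BJ)/def2-SVP, comes to 17.2 kcal/mol at B3LYP-D3(BJ)/def2-SVP, 23.3 kcal/mol at M06-2X/6-311+G(d,p) and 23.7 kcal/mol at ωB97X-D/6-311+G(d,p).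

Now the other end of the step, the product against the two starting molecules. What is the reaction energy at each level? We start the row with a reaction energy in electronic energy between the separate, relaxed molecules of the two sides at B3LYP-D3(BJ)/def2-SVP in the gas phase that comes to -35.5 kcal/mol. The row continues with a reaction energy in electronic energy between the separate, relaxed molecules of the two sides at M06-2X/6-311+G(d,p)//B3LYP-D3(BJ)/def2-SVP in the gas phase that comes to -35.0 kcal/mol. It closes with a reaction energy in electronic energy between the separate, relaxed molecules of the two sides at ωB97X-D/6-311+G(d,p)//B3LYP-D3(BJ)/def2-SVP in the gas phase that comes to -36.1 kcal/mol.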